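Notes to self on the cycloaddition `C/[N+:8]([CH2-:4])=[CH:6]\C#N.CO[C:2](C)=[CH2:3]>>CO[C@@:2]1(C)[CH2:4][N:8](C)[C@H:6](C#N)[CH2:3]1`. What the forecaster could see: the drawn structures, the list of bonds that change, the method and the medium. What it could not see: any calculated number. To fix the names, partner A is `[CH2-:4]/[N+:8](C)=[CH:6]/C#N`, which bears C4, C6 and N8, and partner B is `[CH2:3]=[C:2](C)OC`, which bears C2 and C3.

Reading the drawing. In partner A the positively charged N8 sits between the carbanionic methylene C4 and C6, and C6 carries the cyano group. In partner B the terminal methylene is C3, while C2 carries both the methoxy and the methyl group. C6-C3 forms and C4-C2 forms, and the product is a five-membered ring holding one nitrogen.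

Now the forecast. The forecaster reasoned that the cyano group pulls electron density out of partner A and leaves C6 as its poor end. It reasoned that the methoxy oxygen pushes density onto C3, so that C3 should be the nucleophilic end of partner B. The forecaster pictured C2 as the poor and more heavily substituted end. The forecaster concluded that the filled orbital of partner B would pair with the empty orbital of partner A, and that the main contact would lie between C3 and C6. From this it expected C6-C3 to be the clearly shorter of the two new contacts at the saddle point, and it expected C4-C2 to be the longer one. On the energy, the forecaster thought that partner A should be a reactive species and partner B a good match for it, so the climb should be low. It expected the cyano group and the substitution at C2 to push the climb up somewhat. The forecaster assumed that both new bonds would still be long and the reactants hardly distorted, so it expected an early saddle point.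

On to the calculation, geometry to begin with. The optimised saddle point is endo and shows a C6-C3 distance of 2.44 Å at the transition state. Endo and exo go by the alkene's methyl group here, and not by its ether group. For this contact, the forecast of 2.15 Å for C6-C3 is 0.29 Å shorter than the calculated value. The other new contact comes out as a C4-C2 distance of 2.29 Å. The forecast of 2.55 Å for C4-C2 is 0.26 Å longer than the calculated value. Side by side, C6-C3 at the transition state, 2.44 Å, is longer than C4-C2, 2.29 Å.

Convention for what comes next: by bond order is meant the Wiberg bond order in the IAO basis, by charge the IAO charge, at B3LYP-D3(BJ)/def2-SVP. In those terms C6-C3 has covered 27% of the way to its product bond order at the transition state, and C4-C2 has covered 31% of the way to its product bond order. Also worth keeping: at the transition state, C4-C2 and C6-C3 are about equally far along.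

Then the energies, with the convention noted once: energies are given in electronic energy at M06-2X/def2-TZVP//B3LYP-D3(BJ)/def2-SVP in the gas phase, unless something else is named, and a barrier is counted from the separated molecules. At the geometry method itself, the 8.8 kcal/mol of electronic energy to distort partner A, the 14.4 kcal/mol of electronic energy to distort partner B and the electronic interaction energy of -15.7 kcal/mol between them add up to the barrier of 7.5 kcal/mol in electronic energy above the separated molecules at B3LYP-D3(BJ)/def2-SVP in the gas phase. The cycloaddition has a -54.3 kcal/mol reaction energy in electronic energy between the separate, relaxed molecules of the two sides at M06-2X/def2-TZVP//B3LYP-D3(BJ)/def2-SVP in the gas phase. The single-point refinement yields a barrier of 11.2 kcal/mol in electronic energy above the separated molecules at M06-2X/def2-TZVP//B3LYP-D3(BJ)/def2-SVP in the gas phase. Set against that number, the blind forecast of 9.0 kcal/mol for the barrier in electronic energy above the separated molecules at M06-2X/def2-TZVP//B3LYP-D3(BJ)/def2-SVP in the gas phase lies 2.2 kcal/mol under the calculated value.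

What remains is the position of the saddle point along the path. Computed bond orders say that on average the two forming bonds stand at 29% of their change in bond order at the transition state. As to position, the blind forecast that the transition state would be early holds: this is an early transition state.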